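`C[n:9]1[n:5][n:7][c:8](-c2ccc(-c3ccccn3)o2)[n:6]1`

Start with what is on the drawing. The five-membered ring holds four nitrogens and one carbon. N9 carries the methyl group, C8 carries a furan ring, and that furan bears a pyridine ring in turn. N5 and N7 carry no substituent, and N6 sits between C8 and N9.

The step as drawn is `C[n:9]1[n:5][n:7][c:8](-c2ccc(-c3ccccn3)o2)[n:6]1>>C[N-:9][N+:6]#[C:8]c1ccc(-c2ccccn2)o1.[N:5]#[N:7]`. As drawn, from left to right, this step is a loss of dinitrogen from a 2,5-disubstituted tetrazole to a nitrile imine. Two ring bonds break, C8-N7 and N9-N5. N5 and N7 leave as dinitrogen. On the right-hand side C8 and N6 are drawn triply bonded, and N9 keeps its methyl group and carries the negative charge.

What should a chemist make of that from the structures alone? The forecaster reasoned that the barrier had to pay for disrupting the delocalized ring. It reasoned that the nitrile imine was a high-energy product, and that both costs pointed to strong heating. The forecaster argued that nitrogen-nitrogen single bonds were weaker than carbon-nitrogen bonds. It reasoned that the lone pair on N9 could start to build the negative charge once N9-N5 stretched. It expected conjugation with the furan ring to reinforce C8-N7. N9-N5 should therefore stretch first, and C8-N7 should follow as the triple bond between C8 and N6 developed. The forecaster reasoned that dinitrogen was strongly bound and that the ring's delocalization had to be paid for before either fragment was complete. The transition state should therefore sit roughly midway along the path. The whole change should run as a single event in one stage.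

Now the path itself. From here on, energies are given in electronic energy at B3LYP-D3(BJ)/def2-SVP in the gas phase, unless something else is named, and a barrier is counted from the minimum at the reactant end of the path. By bond order is meant the Wiberg bond order in the IAO basis.

The two bonds to watch are C8-N7 and N9-N5. Here is where the atoms stand at the opening of the stretch: at 1% of the stretch of the path in which the bonds change the electronic energy at B3LYP-D3(BJ)/def2-SVP in the gas phase is 8.4 kcal/mol above the minimum at the reactant end of the path, with C8-N7 at 1.38 Å (bond order 1.26), N9-N5 at 1.41 Å (1.20).

Where does the transition state lie? The transition state comes at 53% of the stretch of the path in which the bonds change. The blind forecast that the transition state would be central does not hold: judged by how far the bond changes have come at the transition state, 66% on average (under 40% early, over 60% late), the transition state is late; the per cent of the stretch says where it lies on the way, which is another measure.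

Do C8-N7 and N9-N5 change together or one after the other? The blind forecast that N9-N5 would change before C8-N7 along the path has the numbers leaning in its favour: they put N9-N5 ahead, though not by enough on every measure for a firm call.

How high is the climb? It comes out as a 51.4 kcal/mol barrier in electronic energy above the minimum at the reactant end of the path at ωB97M-V/def2-TZVP//B3LYP-D3(BJ)/def2-SVP in the gas phase. Beside it stands a 43.5 kcal/mol barrier in electronic energy above the minimum at the reactant end of the path at B3LYP-D3(BJ)/def2-SVP in the gas phase. The blind forecast of 41.0 kcal/mol for the barrier in electronic energy above the minimum at the reactant end of the path at B3LYP-D3(BJ)/def2-SVP in the gas phase lies 2.5 kcal/mol under the calculated value.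

On the shape of the profile, the blind forecast that the path would run in one stage holds: the path has a single stage.

Look once more at C8-N7 and N9-N5: at 50% of the stretch of the path in which the bonds change the electronic energy at B3LYP-D3(BJ)/def2-SVP in the gas phase is 43.3 kcal/mol above the minimum at the reactant end of the path, with C8-N7 at 1.76 Å (bond order 0.59), N9-N5 at 2.08 Å (0.40). The point at 50% of that stretch is not the path's end: its energy stands 21.7 kcal/mol above the minimum at the product end of the path. The calculation gives a reaction energy of 21.6 kcal/mol in electronic energy between the minima at the two ends of the path at B3LYP-D3(BJ)/def2-SVP in the gas phase.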